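Question: which number is the barrier of this step, and how far does that number depend on the way it is counted?

In `CC1(C)CC(=O)[N-:3]/[N+:9]1=[CH:6]/C`, N3 bears the negative formal charge and stands next to a carbonyl group, while N9 bears the positive formal charge and is doubly bonded to C6. C6 carries a methyl group and a hydrogen, and the ring carbon next to N9 carries two methyl groups. This molecule is built on a five-membered ring. In `C[N:5]=[CH2:7]`, N5 carries a methyl group and C7 is a methylene end. The whole step reads `CC1(C)CC(=O)[N-:3]/[N+:9]1=[CH:6]/C.C[N:5]=[CH2:7]>>CC1(C)CC(=O)[N:3]2[N:9]1[C@@H:6](C)[N:5](C)[CH2:7]2`.

The step drawn here, read from left to right, is a 1,3-dipolar cycloaddition of an azomethine imine to an imine.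

Two bonds form, C6-N5 and N3-C7, so a new ring closes. C6-N9 and N5-C7 each drop to a single bond. In the calculation the saddle point between the two ends is endo.

How high does that saddle point lie? From which starting point is its height taken? What happens to the figure when the level of theory changes, and what happens when a continuum solvent surrounds the molecules?

The level is ωB97M-V/def2-TZVP//B3LYP-D3(BJ)/def2-SVP in the gas phase, the energies are given in electronic energy and a barrier is counted from the separated molecules, unless something else is named. The calculation finds a barrier that comes to 6.6 kcal/mol above the separated molecules, in electronic energy at ωB97M-V/def2-TZVP//B3LYP-D3(BJ)/def2-SVP in the gas phase.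

The minimum at the reactant end of the path is the complex of the two partners, a starting point of its own. Counting from there yields a barrier that comes to 14.1 kcal/mol above the complex of the two partners, in electronic energy at ωB97M-V/def2-TZVP//B3LYP-D3(BJ)/def2-SVP in the gas phase. How far apart do the two zeros lie? Counted from the complex of the two partners the barrier in electronic energy at B3LYP-D3(BJ)/def2-SVP in the gas phase is 9.0 kcal/mol higher than counted from the separated molecules. One caution: in a basis of this size each partner borrows the other's basis functions once the two are close, which lowers the complex and the transition state by a few kcal/mol against the separated molecules (basis-set superposition).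

The level of theory comes next, with the structures held fixed. Keeping the structures of the saddle point and of the minima on both sides as B3LYP-D3(BJ)/def2-SVP gave them, the barrier in electronic energy above the separated molecules in the gas phase is 2.7 kcal/mol at B3LYP-D3(BJ)/def2-SVP, 5.4 kcal/mol at M06-2X/6-311+G(d,p), 7.6 kcal/mol at M06-2X/def2-TZVP and 6.6 kcal/mol at ωB97M-V/def2-TZVP. Set against the geometry's own level, in electronic energy in the gas phase, the change from B3LYP-D3(BJ)/def2-SVP to M06-2X/6-311+G(d,p)//B3LYP-D3(BJ)/def2-SVP raises the barrier, counted from the separated molecules, by 2.7 kcal/mol. Likewise, in electronic energy in the gas phase, the change from B3LYP-D3(BJ)/def2-SVP to M06-2X/def2-TZVP//B3LYP-D3(BJ)/def2-SVP raises the barrier, counted from the separated molecules, by 4.9 kcal/mol.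

The continuum solvent models come last. At B3LYP-D3(BJ)/def2-SVP, in electronic energy, a conductor-like polarizable continuum model of toluene in place of the gas phase raises the barrier, counted from the separated molecules, by 3.2 kcal/mol. At B3LYP-D3(BJ)/def2-SVP, in electronic energy, the SMD (solvation model based on density) continuum model of toluene in place of the gas phase raises the barrier, counted from the separated molecules, by 2.2 kcal/mol. At B3LYP-D3(BJ)/def2-SVP, in electronic energy, a conductor-like polarizable continuum model of acetonitrile in place of the gas phase raises the barrier, counted from the separated molecules, by 6.2 kcal/mol. At B3LYP-D3(BJ)/def2-SVP, in electronic energy, the SMD (solvation model based on density) continuum model of acetonitrile in place of the gas phase raises the barrier, counted from the separated molecules, by 5.2 kcal/mol.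

Where does the step lead? The path ends in the fused product `C[C@H]1N(C)CN2C(=O)CC(C)(C)N12`. The step has a reaction energy of -20.9 kcal/mol between the minima at the two ends of the path, in electronic energy at B3LYP-D3(BJ)/def2-SVP in the gas phase. It also has a reaction energy of -23.7 kcal/mol between the minima at the two ends of the path, in electronic energy at ωB97M-V/def2-TZVP//B3LYP-D3(BJ)/def2-SVP in the gas phase.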